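Look at `FC(F)(F)[C:7]#[N+:4][S-:2].C1COC([C:9]#[N:1])O1>>FC(F)(F)[c:7]1[n:4][s:2][c:9](C2OCCO2)[n:1]1`: the bonds to be made are C7-N1 and S2-C9. No bond is drawn as broken outright. C7-N4 and N1-C9 start as triple bonds and end as ring bonds. As drawn, N4 carries a positive charge and S2 a negative one. The trifluoromethyl group stays on C7, and the ring with two oxygens stays attached to C9. The product holds a five-membered ring with one sulfur and two nitrogens in it. The step drawn here, read from left to right, is a 1,3-dipolar cycloaddition of a nitrile sulfide to a cyano group.

How high is the climb to the saddle point of this step? And when somebody quotes a single barrier for it, which barrier is that, and how far apart do the other candidates stand? A figure quoted without its label is of no use to anyone planning a reaction.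

One convention comes ahead of the figures: unless the sentence names something else, read every energy as electronic energy at ωB97M-V/def2-TZVP on geometries from B3LYP-D3(BJ)/def2-SVP in the gas phase and every barrier as measured from the separated molecules. The step has to clear a barrier of 3.9 kcal/mol in electronic energy above the separated molecules at ωB97M-V/def2-TZVP//B3LYP-D3(BJ)/def2-SVP in the gas phase.

Vibrations come in next, beginning with the zero-point energy. The step then shows a barrier of 4.6 kcal/mol in electronic energy with zero-point energy above the separated molecules at ωB97M-V/def2-TZVP//B3LYP-D3(BJ)/def2-SVP in the gas phase. At B3LYP-D3(BJ)/def2-SVP in the gas phase, electronic energy with zero-point energy in place of electronic energy moves the barrier, counted from the separated molecules, by 0.7 kcal/mol: the two values count as about the same.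

Enthalpy is the next kind of energy to look at. Here the step faces a barrier of 4.3 kcal/mol in enthalpy above the separated molecules at ωB97M-V/def2-TZVP//B3LYP-D3(BJ)/def2-SVP in the gas phase. At B3LYP-D3(BJ)/def2-SVP in the gas phase, enthalpy in place of electronic energy moves the barrier, counted from the separated molecules, by 0.4 kcal/mol: the two values count as about the same.

Free energy comes after that. Its activation value is the height of the saddle point over the starting molecules, the figure that enters a rate equation. Counted that way, the step faces a barrier of 16.8 kcal/mol in free energy (harmonic, 1 atm) above the separated molecules at ωB97M-V/def2-TZVP//B3LYP-D3(BJ)/def2-SVP in the gas phase. At B3LYP-D3(BJ)/def2-SVP in the gas phase, free energy (harmonic, 1 atm) in place of electronic energy raises the barrier, counted from the separated molecules, by 12.9 kcal/mol.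

The low modes are the next thing a careful reader asks about. Treated in that way, the step shows a barrier of 17.6 kcal/mol in free energy (low modes after Grimme, 1 atm) above the separated molecules at ωB97M-V/def2-TZVP//B3LYP-D3(BJ)/def2-SVP in the gas phase. At B3LYP-D3(BJ)/def2-SVP in the gas phase, free energy (low modes after Grimme, 1 atm) in place of electronic energy raises the barrier, counted from the separated molecules, by 13.7 kcal/mol.

The last choice to go through is the standard state. In the harmonic treatment the step faces a barrier of 14.9 kcal/mol in free energy (harmonic, 1 M) above the separated molecules at ωB97M-V/def2-TZVP//B3LYP-D3(BJ)/def2-SVP in the gas phase. With the low modes after Grimme it shows a barrier of 15.7 kcal/mol in free energy (low modes after Grimme, 1 M) above the separated molecules at ωB97M-V/def2-TZVP//B3LYP-D3(BJ)/def2-SVP in the gas phase.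

Where does the step lead? The step has a reaction energy that comes to -62.3 kcal/mol in electronic energy between the minima at the two ends of the path at ωB97M-V/def2-TZVP//B3LYP-D3(BJ)/def2-SVP in the gas phase. The same path has a reaction energy that comes to -53.7 kcal/mol in electronic energy between the minima at the two ends of the path at B3LYP-D3(BJ)/def2-SVP in the gas phase.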